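`N[CH:9]([CH:1]=[O:6])[C:5](=O)O`

A: Start with the bonds. C5-O6 forms and C9-C5 breaks. The reactant is `N[CH:9]([CH:1]=[O:6])[C:5](=O)O`, where C9 bears the amino group, the aldehyde carbon C1 and the carboxyl carbon C5.

B: So the carboxyl group leaves C9 and ends up on the aldehyde oxygen O6. What happens to the atoms between?

A: C9-C1 rises to a double bond and C1-O6 drops to a single bond. The product is `N/[CH:9]=[CH:1]/[O:6][C:5](=O)O`, with O6 now joined to both C1 and C5.

B: And the shape at the saddle point?

A: The reacting atoms C5, C9, C1 and O6 form a ring of four atoms there.

B: How high is the climb, and how far does that number depend on the level that evaluates it? Give me the conventions before any energy.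

A: For everything we quote, the level is B3LYP-D3(BJ)/def2-SVP in the gas phase and the energies are given in electronic energy, unless something else is named; a barrier is counted from the minimum at the reactant end of the path. The saddle point and the minima on both sides were optimised at that level, and every other level is a single point on those structures.

B: Then the shifts. What does leaving out the dispersion term in the name do?

A: In the calculation, going from B3LYP-D3(BJ)/def2-SVP to B3LYP/def2-SVP//B3LYP-D3(BJ)/def2-SVP, in electronic energy in the gas phase, moves the barrier, counted from the minimum at the reactant end of the path, by 0.1 kcal/mol, which counts as about the same.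

B: Next in line is the level with another functional and another basis set.

A: For that one, going from B3LYP-D3(BJ)/def2-SVP to M06-2X/def2-TZVP//B3LYP-D3(BJ)/def2-SVP, in electronic energy in the gas phase, raises the barrier, counted from the minimum at the reactant end of the path, by 3.6 kcal/mol.

B: And the remaining level?

A: There, going from B3LYP-D3(BJ)/def2-SVP to ωB97M-V/def2-TZVP//B3LYP-D3(BJ)/def2-SVP, in electronic energy in the gas phase, raises the barrier, counted from the minimum at the reactant end of the path, by 3.4 kcal/mol.

B: Now the barriers themselves, in the same order of levels.

A: Computed for this carboxyl migration, with the saddle point and the minima on both sides kept as optimised at B3LYP-D3(BJ)/def2-SVP, the barrier in electronic energy above the minimum at the reactant end of the path in the gas phase comes to 61.1 kcal/mol at B3LYP-D3(BJ)/def2-SVP, 61.0 kcal/mol at B3LYP/def2-SVP, 64.7 kcal/mol at M06-2X/def2-TZVP and 64.5 kcal/mol at ωB97M-V/def2-TZVP.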